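`C[C:6](=[CH2:5])/[CH:7]=[CH:4]\[CH:9]=[CH:8]/[CH2:1]c1ccccc1`

Note to self, reading this step off the drawing before touching any energy. C1 carries a phenyl ring and the hydrogen H1, and its neighbour in the chain is C8. At the far end sits C5, a methylene end bonded to C6, and C6 also carries a methyl group. Between those ends the chain runs through C8, C9, C4 and C7, with double bonds drawn at C8-C9, C4-C7 and C6-C5.

The step as drawn: `C[C:6](=[CH2:5])/[CH:7]=[CH:4]\[CH:9]=[CH:8]/[CH2:1]c1ccccc1>>C/[C:6]([CH3:5])=[CH:7]/[CH:4]=[CH:9]\[CH:8]=[CH:1]\c1ccccc1`

The step drawn here, read from left to right, is a [1,7]-sigmatropic hydrogen shift.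

Reading the two sides against each other: H1 leaves C1 and ends up on C5, so the H1-C1 bond breaks and the H1-C5 bond forms. C5 becomes a methyl group, which leaves C6 with two methyl groups on the right-hand side. C1-C8, C9-C4 and C7-C6 each rise to a double bond, while C8-C9, C4-C7 and C6-C5 each drop to a single bond.

Two questions, then: how high is the saddle point, and which side lies lower?

The forecaster pictured a helical path with H1 bridging the two chain ends. The phenyl group on C1 should weaken the bond to H1 and lower the barrier relative to a bare triene. It reasoned that the long chain would reach the helical shape easily. The forecaster argued that the new C8-C1 double bond would be conjugated with the benzene ring. The C7-C6 double bond should be trisubstituted. Both changes should leave the product clearly more stable than the reactant.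

Now the energies. Unless something else is named, an energy here is an electronic energy at ωB97M-V/def2-TZVP on geometries from B3LYP-D3(BJ)/def2-SVP in the gas phase, and a barrier is counted from the reactant at its lowest located minimum.

For the saddle point of this shift, the calculation finds a barrier in electronic energy above the reactant at its lowest located minimum at ωB97M-V/def2-TZVP//B3LYP-D3(BJ)/def2-SVP in the gas phase that comes to 23.0 kcal/mol.

The blind forecast of 24.0 kcal/mol for the barrier in electronic energy above the reactant at its lowest located minimum at ωB97M-V/def2-TZVP//B3LYP-D3(BJ)/def2-SVP in the gas phase lies 1.0 kcal/mol over the calculated value and counts as a hit.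

Next, the same structures at the other levels.

The barrier in electronic energy above the reactant at its lowest located minimum in the gas phase, always with the saddle point and the minima on both sides as optimised at B3LYP-D3(BJ)/def2-SVP, comes to 16.3 kcal/mol at B3LYP-D3(BJ)/def2-SVP, 17.3 kcal/mol at B3LYP-D3(BJ)/6-31G(d), 18.4 kcal/mol at B3LYP-D3(BJ)/def2-TZVP, 21.0 kcal/mol at ωB97X-D/def2-TZVP and 23.0 kcal/mol at ωB97M-V/def2-TZVP.

Going from B3LYP-D3(BJ)/def2-SVP to B3LYP-D3(BJ)/def2-TZVP//B3LYP-D3(BJ)/def2-SVP, in electronic energy in the gas phase, raises the barrier, counted from the reactant at its lowest located minimum, by 2.1 kcal/mol.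

Against that same reference, going from B3LYP-D3(BJ)/def2-SVP to ωB97X-D/def2-TZVP//B3LYP-D3(BJ)/def2-SVP, in electronic energy in the gas phase, raises the barrier, counted from the reactant at its lowest located minimum, by 4.7 kcal/mol.

That leaves the product end of the path.

The step has a reaction energy in electronic energy between the minima at the two ends of the path at ωB97M-V/def2-TZVP//B3LYP-D3(BJ)/def2-SVP in the gas phase that comes to -4.8 kcal/mol.

It also has a reaction energy in electronic energy between the minima at the two ends of the path at B3LYP-D3(BJ)/def2-SVP in the gas phase that comes to -8.4 kcal/mol.

Next comes a reaction energy in electronic energy between the separate, relaxed molecules of the two sides at ωB97M-V/def2-TZVP//B3LYP-D3(BJ)/def2-SVP in the gas phase that comes to -8.1 kcal/mol.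

The blind forecast of -9.0 kcal/mol for the reaction energy in electronic energy between the separate, relaxed molecules of the two sides at ωB97M-V/def2-TZVP//B3LYP-D3(BJ)/def2-SVP in the gas phase lies 0.9 kcal/mol under the calculated value and counts as a hit.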